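`CC(C)[C:9](=[O:7])[N:1](C)[SiH3:4]`

We start with what stands on the atoms that react. N1 carries a methyl group and the silyl group Si4, and it is bonded to the carbonyl carbon C9, which also bears an isopropyl group and the oxygen O7. On the board the step reads `CC(C)[C:9](=[O:7])[N:1](C)[SiH3:4]>>CC(C)/[C:9]([O:7][SiH3:4])=[N:1]\C`. As drawn, from left to right, this step is a 1,3-shift of a silyl group from nitrogen to oxygen. Si4-O7 forms and Si4-N1 breaks, while C9-O7 drops to a single bond and N1-C9 rises to a double bond. N1 keeps its methyl group and C9 keeps its isopropyl group.

Now, what would one expect from these structures alone? The forecaster pictured silicon bridging N1 and O7 at the top of the barrier. The forecaster reasoned that silicon would tolerate an extra partly bonded neighbour, so O7 could begin to bind before N1 let go. It expected Si4-O7 to change before Si4-N1. The forecaster judged that the tight ring would keep the barrier up, while the affinity of silicon for oxygen should bring it down. The forecaster reasoned that the product should lie above the reactant in energy, and that a transition state for an uphill step should be late. The forecaster pictured a single saddle with no intermediate, so the path should run in one stage.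

We need two conventions on the board. For the energies, barriers are counted from the minimum at the reactant end of the path; unless something else is named they are given in electronic energy, in the gas phase, at B3LYP-D3(BJ)/def2-SVP. For the bonds, by bond order is meant the Wiberg bond order in the IAO basis.

The atoms to watch are Si4, O7 and N1. 1% into the stretch of the path in which the bonds change, the electronic energy at B3LYP-D3(BJ)/def2-SVP in the gas phase stands at 1.5 kcal/mol above the minimum at the reactant end of the path; Si4-O7 is 2.45 Å long (bond order 0.11), Si4-N1 is 1.81 Å long (0.77).

Where does the transition state lie? The transition state lies at 49% of the stretch of the path in which the bonds change.

How high is that saddle? The calculation gives an 11.0 kcal/mol barrier in electronic energy above the minimum at the reactant end of the path at ωB97M-V/def2-TZVP//B3LYP-D3(BJ)/def2-SVP in the gas phase. Along the path itself we find a 13.2 kcal/mol barrier in electronic energy above the minimum at the reactant end of the path at B3LYP-D3(BJ)/def2-SVP in the gas phase. The blind forecast of 26.0 kcal/mol for the barrier in electronic energy above the minimum at the reactant end of the path at B3LYP-D3(BJ)/def2-SVP in the gas phase lies 12.8 kcal/mol over the calculated value.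

Do Si4-O7 and Si4-N1 change together or one after the other? Si4-O7 reaches half of its change at 43% of the stretch of the path in which the bonds change, and Si4-N1 reaches half of its change at 51% of that stretch. On the sequence, the blind forecast that Si4-O7 would change before Si4-N1 along the path has the numbers leaning in its favour: they put Si4-O7 ahead, though not by enough on every measure for a firm call. The blind forecast that the transition state would be late does not hold: judged by how far the bond changes have come at the transition state, 53% on average (under 40% early, over 60% late), the transition state is central; the per cent of the stretch says where it lies on the way, which is another measure. As for the shape of the profile, the blind forecast that the path would run in one stage holds: the path runs in one stage.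

Past the saddle, we watch Si4, O7 and N1 again. 74% into the stretch of the path in which the bonds change, the electronic energy at B3LYP-D3(BJ)/def2-SVP in the gas phase stands at 9.6 kcal/mol above the minimum at the reactant end of the path; Si4-O7 is 1.79 Å long (bond order 0.63), Si4-N1 is 2.25 Å long (0.26). At 74% of that stretch the path is not yet at its end: the energy there lies 4.2 kcal/mol above the minimum at the product end of the path. The step as a whole carries a 5.4 kcal/mol reaction energy in electronic energy between the minima at the two ends of the path at B3LYP-D3(BJ)/def2-SVP in the gas phase.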